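Which bonds change in this step, and how high is its barrier?

Look at the groups around the reacting atoms in the reaction as drawn: `C[C:7](=[O:1])[N:3](C(F)(F)F)[Si:8](C)(C)C>>C/[C:7]([O:1][Si:8](C)(C)C)=[N:3]\C(F)(F)F`. On the left, C7 carries a methyl group and is double-bonded to O1, and its third bond goes to N3. N3 carries the trifluoromethyl group and Si8, and Si8 carries three methyl groups. As drawn, from left to right, this step is a 1,3-shift of a silyl group from nitrogen to oxygen.

The reactant is an amide whose nitrogen bears no hydrogen: its three bonds go to C7, to the carbon of the trifluoromethyl group and to Si8. Neither molecule holds a ring, and neither holds a formal charge. O1 and N3 are both bonded to C7, which stands between them. In the reactant, O1 bears nothing beyond C7.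

Four bonds take part, all among the four labelled atoms. The Si8-N3 bond breaks. The Si8-O1 bond forms. The N3-C7 bond rises to a double bond. The C7-O1 bond drops to a single bond. The methyl group on C7, the trifluoromethyl group on N3 and the three methyl groups on Si8 stay where they are, and none of their own bonds changes.

What is new in the product is the silyl group on O1 and the double bond between C7 and N3. N3 now bears the trifluoromethyl group and nothing else beyond C7. As drawn, the trifluoromethyl group on N3 and the methyl group on C7 stand on the same side of that double bond, with O1 on the opposite side.

Counted from the reactant at its lowest located minimum: electronic energies, gas phase, geometries from B3LYP-D3(BJ)/def2-SVP throughout. -0.9 kcal/mol: by so much this step's barrier moves from B3LYP-D3(BJ)/def2-SVP, 15.3 kcal/mol, to B3LYP-D3(BJ)/def2-TZVP, 14.4 kcal/mol. Of its class 77 steps are computed alike: for them that move has a median of -0.5 kcal/mol, and eight of ten lie between -0.9 kcal/mol and -0.1 kcal/mol: this step lies at the lower edge of that span. What to allow for on a next step of this class computed alike: 0.4 kcal/mol around the barrier at B3LYP-D3(BJ)/def2-SVP with the class's median added, as in eight of ten or more of these steps. This step's own sum, 14.8 kcal/mol, misses its barrier at B3LYP-D3(BJ)/def2-TZVP by 0.4 kcal/mol: within the allowance.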